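Four bonds have to be made or broken in `N[C:8](O)([OH:4])[C@H:3]1C[O:2]1>>N[C@@:8]1(O)[O:2]C[C@@H:3]1[OH:4]`: C8-O2, C3-O4, C8-O4 and C3-O2. In this step, as in every member of its class, two carbon-oxygen bonds form and two carbon-oxygen bonds break; the members are steps that start from one molecule, all from two public data sets and recomputed here. The class takes in which changing bonds share an atom and leaves out all else in a structure; in size the members go up to 9 non-hydrogen atoms. The reactant is one small neutral molecule built on an epoxide. Its three-membered ring consists of the oxygen O2, the ring carbon C3 and an unlabelled methylene carbon. Outside that ring, C3 is bonded to C8, a carbon that bears three heteroatoms: the nitrogen of an amino group, the oxygen of an unlabelled hydroxyl group, and O4, the oxygen of a second hydroxyl group. O2 and O4 exchange their carbons. C3-O2 breaks and C8-O2 forms; in the same step C8-O4 breaks and C3-O4 forms. At the saddle point the reacting atoms form a ring of four atoms, C8, O2, C3 and O4. What is new in the product is an oxetane, a ring of four atoms made up of C8, O2, the methylene carbon and C3. C8 now bears the amino group, the remaining hydroxyl group and the ring oxygen O2, and C3 now bears the hydroxyl group of O4. Counted from the minimum at the reactant end of the path: electronic energies, gas phase, geometries from B3LYP-D3(BJ)/def2-SVP throughout. 71.3 kcal/mol at M06-2X/def2-TZVP, 65.6 kcal/mol at ωB97M-V/def2-TZVP: this step's barrier moves by -5.7 kcal/mol between the two. The 127 steps of its class computed alike show -5.4 kcal/mol in the median for that change, eight of ten between -6.3 kcal/mol and -3.8 kcal/mol: this step lies inside that span. What carries over to a next step computed alike is the barrier at M06-2X/def2-TZVP plus the class's median, with an allowance of 1.6 kcal/mol, as an estimate of the barrier at ωB97M-V/def2-TZVP: the sum lay that near in eight of ten or more of the steps counted. Taken as it is, this step's barrier at M06-2X/def2-TZVP misses the one at ωB97M-V/def2-TZVP by 5.7 kcal/mol; adding the median gives 65.9 kcal/mol and leaves 0.3 kcal/mol: within the allowance. This step belongs to the 127 steps counted.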